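`COC[C:8]1=[C:7](Cl)[C:6](=[O:9])[C:10](=[O:1])[O:3]1`

The question: what does exchanging the methoxymethyl group on C8 for an isopropyl group do to the loss of carbon monoxide from this chlorinated ring, and to its transition state?

Both reactants, `COC[C:8]1=[C:7](Cl)[C:6](=[O:9])[C:10](=[O:1])[O:3]1` and `CC(C)[C:8]1=[C:7](Cl)[C:6](=[O:9])[C:10](=[O:1])[O:3]1`, are five-membered rings that differ in one group only. In each ring O3 links C8 to C10, C8 is doubly bonded to C7, C7 carries the chlorine, and C6 and C10 carry the carbonyl oxygens O9 and O1. The varied group stands on C8. The reaction of the methoxymethyl member is `COC[C:8]1=[C:7](Cl)[C:6](=[O:9])[C:10](=[O:1])[O:3]1>>COC[C:8]([C:7](Cl)=[C:6]=[O:9])=[O:3].[C-:10]#[O+:1]`. O3-C10 and C10-C6 break, and C10 leaves with O1 as carbon monoxide. O3-C8 rises to a double bond, C7-C8 drops to a single bond, C6-C7 rises to a double bond and C10-O1 rises to a triple bond. The varied group therefore sits on a reacting atom, and C8 is bonded to O3, one end of a breaking bond.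

The forecaster reasoned that C8 would take on carbonyl character and some positive charge at the transition state. The forecaster argued that an isopropyl group would stabilise such a carbon and lower the barrier. It reasoned that the ether oxygen of the methoxymethyl group would pull inductively on the forming ketone carbon. The forecaster thought that this oxygen might find a contact in the reactant and pin down a lower starting minimum. The forecaster concluded that the isopropyl member would have the lower barrier and that a gap it estimated would separate the two.

Energies are given in electronic energy at ωB97M-V/def2-TZVP//B3LYP-D3(BJ)/def2-SVP in the gas phase, unless something else is named, and a barrier is counted from the reactant at its lowest located minimum. The blind forecast that the isopropyl member would have the lower barrier does not hold: the barrier in electronic energy above the reactant at its lowest located minimum at ωB97M-V/def2-TZVP//B3LYP-D3(BJ)/def2-SVP in the gas phase for the isopropyl member, 31.0 kcal/mol, is higher than that for the methoxymethyl member, 29.0 kcal/mol. Turning to the size of the difference, the blind forecast of 1.5 kcal/mol for the gap by which the isopropyl member would lie below the other, both barriers taken in electronic energy above the reactant at its lowest located minimum at ωB97M-V/def2-TZVP//B3LYP-D3(BJ)/def2-SVP in the gas phase, came out 3.5 kcal/mol too large. In the calculation, the barrier in electronic energy above the reactant at its lowest located minimum at ωB97M-V/def2-TZVP//B3LYP-D3(BJ)/def2-SVP in the gas phase of the methoxymethyl member lies 2.0 kcal/mol below that of the isopropyl member.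

The breaking bonds at each transition state come next. By bond order is meant the Wiberg bond order in the IAO basis, by charge the IAO charge, at B3LYP-D3(BJ)/def2-SVP. The methoxymethyl member has 2.14 Å for O3-C10 and 2.12 Å for C10-C6 at the transition state of the methoxymethyl member. The isopropyl member has 2.16 Å for O3-C10 and 2.16 Å for C10-C6 at the transition state of the isopropyl member. C10-C6 at the transition state of the isopropyl member, 2.16 Å, is longer than that bond at the transition state of the methoxymethyl member, 2.12 Å. The two members are about the same in the O3-C10 distance, the charge on O3, the charge on C10 and the charge on C6, all at the transition state. At the transition state of the methoxymethyl member, C10-C6 is less advanced than O3-C10. The transition state is late in both members.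

The step ends in the two separate products, and the reaction energy in electronic energy between the separate, relaxed molecules of the two sides at ωB97M-V/def2-TZVP//B3LYP-D3(BJ)/def2-SVP in the gas phase for the isopropyl member, 19.0 kcal/mol, is higher than that for the methoxymethyl member, 13.9 kcal/mol. Finally, the barrier in electronic energy above the reactant at its lowest located minimum at B3LYP-D3(BJ)/def2-SVP in the gas phase for the methoxymethyl member, 28.7 kcal/mol, is lower than that for the isopropyl member, 30.7 kcal/mol.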